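Two bonds have to be made in `C[C:6]1=[N+:7]([O-:8])CCC1.FC(F)(F)OC[C:5]#[CH:3]>>C[C@@:6]12CCC[N:7]1[O:8][C:5](COC(F)(F)F)=[CH:3]2`: C6-C3 and O8-C5. None is drawn as breaking. As drawn, from left to right, this step is a 1,3-dipolar cycloaddition of a nitrone to an alkyne.

One partner, `C[C:6]1=[N+:7]([O-:8])CCC1`, is a five-membered ring. C6 carries a methyl group and is double-bonded to N7, three methylene groups lead from C6 back to N7, and N7 carries a formal positive charge and bears O8, which carries a formal negative charge. C6 and O8 are the two outer atoms of the three-atom unit C6, N7, O8. The other partner, `FC(F)(F)OC[C:5]#[CH:3]`, has a triple bond between C3 and C5. C3 carries a hydrogen, and C5 carries a methylene group joined to an oxygen that bears a trifluoromethyl group.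

The drawing of `C[C@@:6]12CCC[N:7]1[O:8][C:5](COC(F)(F)F)=[CH:3]2` pairs these ends: C6 is joined to C3, and O8 is joined to C5. A new five-membered ring runs through C6, N7, O8, C5 and C3, and it shares the C6-N7 bond with the old ring. C6-N7 drops to a single bond. C3-C5 is drawn double. N7 and O8 carry no formal charge in this structure, and C6 now bears the methyl group, N7, C3 and a ring methylene.

The drawings show the two ends of the step and nothing of the path between them. They leave open where the transition state lies and how high it stands. The path can now be followed from the reactant end. Unless something else is named, barriers are counted from the complex of the two partners and given in electronic energy, in the gas phase, at B3LYP-D3(BJ)/def2-SVP. By bond order is meant the Wiberg bond order in the IAO basis, by charge the IAO charge.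

The atoms to look at are C6 and C3, then O8 and C5. 4% into the stretch of the path in which the bonds change, the electronic energy at B3LYP-D3(BJ)/def2-SVP in the gas phase stands at 7.4 kcal/mol above the complex of the two partners; C6-C3 is 2.58 Å long (bond order 0.06), O8-C5 is 2.49 Å long (0.07).

Where does the transition state lie? 40% of the stretch of the path in which the bonds change lies before the transition state.

How high does it stand? In the calculation, the climb to it comes out as a barrier of 15.0 kcal/mol in electronic energy above the complex of the two partners at B3LYP-D3(BJ)/def2-SVP in the gas phase. Beside it stands a barrier of 17.9 kcal/mol in electronic energy above the complex of the two partners at ωB97M-V/def2-TZVP//B3LYP-D3(BJ)/def2-SVP in the gas phase.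

By bond order, how far along is the transition state? The two forming bonds have made 32% of their change in bond order at the transition state, on average: by that measure (under 40% early, over 60% late) it is early; where it lies on the way, in per cent of the stretch, is another measure. Along the path the bonds change in one stage.

The atoms to look at next are again C6 and C3, O8 and C5. 75% into the stretch of the path in which the bonds change, the electronic energy at B3LYP-D3(BJ)/def2-SVP in the gas phase stands at 4.6 kcal/mol below the complex of the two partners; C6-C3 is 1.71 Å long (bond order 0.84), O8-C5 is 1.75 Å long (0.73). At 75% of that stretch the path is not yet at its end: the energy there lies 34.5 kcal/mol above the minimum at the product end of the path. The calculation gives a -39.1 kcal/mol reaction energy in electronic energy between the minima at the two ends of the path at B3LYP-D3(BJ)/def2-SVP in the gas phase.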